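Look at the reaction as drawn, and you find a group on two of the four reacting carbons: `c1ccc([C:8]#[N+:7][CH2-:1])cc1.FC(F)[C:4]#[CH:3]>>FC(F)[C:4]1=[CH:3][CH2:1][N:7]=[C:8]1c1ccccc1`. What sits where? C8 carries a phenyl ring, and C4 carries a difluoromethyl group. The other two reacting carbons bear hydrogen alone: C1 is a methylene end with two hydrogens, and C3 is the terminal alkyne carbon with one. The step drawn here, read from left to right, is a 1,3-dipolar cycloaddition of a nitrile ylide to an alkyne. What is the ylide, then? You can read it as a chain of three atoms, C8, N7 and C1: a triple bond joins C8 to N7, a single bond joins N7 to C1, the formal plus charge stands on N7, and the formal minus charge stands on C1. The alkyne has its triple bond between C4 and C3. And the right-hand side? It is one neutral molecule, a five-membered ring of C4, C3, C1, N7 and C8. Which bonds are new? There are two: C8-C4 forms at one end, and C1-C3 closes the ring at the other. Which bonds are gone? None outright: C4-C3 is a double bond in the product, and the triple bond at N7 is a double bond to C8. By reaction energy is meant the difference between the separate, relaxed molecules of the two sides; one set of geometries, optimised at B3LYP-D3(BJ)/def2-SVP, serves both levels; the comparison is of electronic energies in the gas phase. From B3LYP/def2-SVP to B3LYP-D3(BJ)/def2-SVP this step's reaction energy goes from -90.8 kcal/mol to -97.9 kcal/mol; that is a shift of -7.1 kcal/mol. In this class, with 296 steps counted, the shift has a median of -7.3 kcal/mol, eight of ten from -9.4 kcal/mol to -5.8 kcal/mol; among those counted, this step lies inside that span. For a further step in this class, its reaction energy at B3LYP/def2-SVP less 7.3 kcal/mol stands for the one at B3LYP-D3(BJ)/def2-SVP; the margin is 2.1 kcal/mol, as far as that span reaches from the median; that margin is on the change of level alone. Applied to this step, the rule turns -90.8 kcal/mol into -98.1 kcal/mol (less 7.3 kcal/mol); the value computed at B3LYP-D3(BJ)/def2-SVP is -97.9 kcal/mol, a gap of 0.2 kcal/mol, inside the margin.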